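The question is this: for the step `N[C:2](=O)[C@@H:7](N)[CH2:3][OH:8]>>N[CH:7]=[CH2:3].N[C:2](=O)[OH:8]`, what barrier do two kinds of calculation give on one set of geometries, where does this step stand among steps of its kind, and what allowance does that leave for a next step? In the reactant `N[C:2](=O)[C@@H:7](N)[CH2:3][OH:8]`, C7 is the stereocentre: it bears an amino group and one hydrogen, and it stands between C2, the carbonyl carbon of a primary amide group, and C3, a methylene carbon that carries the hydroxyl oxygen O8. In this step, as in every member of its class, a carbon-oxygen bond forms, a carbon-carbon bond breaks, a carbon-oxygen bond breaks and a carbon-carbon single bond becomes a double bond; the members are steps that start from one molecule, all from two public data sets and recomputed here. The sorting looks at the changing bonds and at which of them share an atom, at nothing beyond in the molecule; the members hold up to 10 non-hydrogen atoms. Here C2-O8 forms between the amide carbon and the hydroxyl oxygen, atoms three bonds apart in the reactant. C7-C2 breaks and cuts the amide carbon from the stereocentre. C3-O8 breaks and parts the oxygen from the methylene carbon. C7-C3 rises to a double bond. At the saddle point the reacting atoms C2, C7, C3 and O8 form a ring of four atoms. One molecule gives two products: the enamine `[CH2:3]=[CH:7]N`, with its new double bond between C7 and C3, and carbamic acid `N[C:2](=O)[OH:8]`, in which C2 now bears O8 as a hydroxyl group. Barriers from the minimum at the reactant end of the path, in electronic energy, in the gas phase, on geometries optimised at B3LYP-D3(BJ)/def2-SVP. 79.0 kcal/mol at M06-2X/def2-TZVP, 76.4 kcal/mol at ωB97M-V/def2-TZVP: this step's barrier moves by -2.6 kcal/mol between the two. Over 343 steps of the class, computed alike, that change has a median of -2.2 kcal/mol; its middle eight tenths run from -3.1 kcal/mol to -0.5 kcal/mol: this step lies inside that span. The barrier at ωB97M-V/def2-TZVP of a next step computed alike is estimated by its barrier at M06-2X/def2-TZVP with the class's median added, give or take 1.7 kcal/mol: the sum lay that near in eight of ten or more of the steps counted. Taken as it is, this step's barrier at M06-2X/def2-TZVP misses the one at ωB97M-V/def2-TZVP by 2.6 kcal/mol; with the median added the sum reads 76.8 kcal/mol and misses by 0.4 kcal/mol: within the allowance. The 343 steps counted include this step.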